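In `C[C@H:5]1[CH2:6]C[C@:1]1(C)[O:2]O>>C[C@H:5]([O:2]O)[C:1]1(C)C[CH2:6]1`, C1 carries a methyl group and a hydroperoxy group, bonded through O2, and the neighbouring ring carbon C5 carries a methyl group and one hydrogen. The steps of one class all share one pattern of changing bonds between the same elements; in this step a carbon-carbon bond forms, a carbon-oxygen bond forms, a carbon-carbon bond breaks and a carbon-oxygen bond breaks; the members are steps that start from one molecule, taken from two public data sets and computed anew. The sorting looks at the changing bonds and at which of them share an atom, at nothing beyond in the molecule; the members hold up to 10 non-hydrogen atoms. The reactant is a cyclobutyl hydroperoxide: its four-membered ring runs from C1 through C5 and the methylene C6 to one unlabelled methylene, which closes back onto C1. C1 is a quaternary carbon and C5 a tertiary one, while C6 bears two hydrogens and no substituent. O2 bears the outer oxygen of the peroxide unit, and that oxygen bears a hydrogen. The drawing marks a configuration at C1 and at C5. Two bonds break, the ring bond C5-C6 and the bond C1-O2, and two bonds form, C1-C6 and C5-O2. At the saddle point the reacting atoms C1, O2, C5 and C6 form a ring of four atoms. The product is a cyclopropane whose new three-membered ring holds C1, C6 and the unlabelled methylene; C1 now bears C5 as a side chain, and C5 now bears the hydroperoxy group. Both barriers are electronic energies in the gas phase, counted from the minimum at the reactant end of the path, on geometries from B3LYP-D3(BJ)/def2-SVP. -0.8 kcal/mol: by so much this step's barrier moves from M06-2X/def2-TZVP, 89.6 kcal/mol, to ωB97M-V/def2-TZVP, 88.8 kcal/mol. Eight of ten of the 95 steps of its class computed alike show a move between -2.8 kcal/mol and -0.1 kcal/mol, with a median of -1.0 kcal/mol: this step lies inside that span. Here the allowance outweighs the class's median move, -1.0 kcal/mol; the barrier at ωB97M-V/def2-TZVP of a next step computed alike is estimated by its barrier at M06-2X/def2-TZVP with the class's median added, give or take 1.8 kcal/mol: the sum lay that near in eight of ten or more of the steps counted. This step's own barriers, 89.6 kcal/mol at M06-2X/def2-TZVP and 88.8 kcal/mol at ωB97M-V/def2-TZVP, differ by 0.8 kcal/mol; the sum with the median, 88.6 kcal/mol, is 0.2 kcal/mol off, within the allowance. The 95 steps counted include this step.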